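The bonds to be made and broken in `C[C:2](=O)[NH:8][CH2:6]O>>[H]/[N:8]=[CH:6]\O.C[CH:2]=O` are three: C2-H6 forms, and C6-H6 and N8-C2 break. The steps of its class are taken from two public data sets and computed anew: those in which the same pattern of bonds between the same elements forms, breaks and changes in order. The one reactant is an acetamide that carries a hydroxymethyl group on its nitrogen. C2 is the carbonyl carbon: it bears a methyl group, a doubly bonded oxygen and N8. N8 bears one hydrogen and links C2 to C6. C6 is a methylene carbon bonded to N8, to a hydroxyl oxygen and to two hydrogens, of which H6 is one. The reacting atoms lie in one chain within this single molecule: C2 to N8, N8 to C6, C6 to H6. No second reactant takes part. H6 is the atom that moves: it starts on C6 and ends on C2, two bonds away along the chain. N8-C2 is the amide bond, and its cleavage divides the molecule in two. C6-N8, single as drawn in the reactant, rises to a double bond. The methyl group, the oxygen on C2, the hydroxyl group on C6, the second hydrogen on C6 and the hydrogen on N8 take part in no bond change as drawn, and each stays on the atom that bears it. At the saddle point the reacting atoms C2, N8, C6 and H6 form a ring of four atoms. Two molecules result: acetaldehyde, in which C2 now bears the former H6 beside the methyl group and the oxygen, and formimidic acid, whose new double bond joins C6 to N8. Both barriers are electronic energies in the gas phase, counted from the minimum at the reactant end of the path, on geometries from B3LYP-D3(BJ)/def2-SVP. At M06-2X/def2-TZVP this step's barrier is 87.4 kcal/mol, at ωB97M-V/def2-TZVP 86.1 kcal/mol: a move by -1.3 kcal/mol. In its class, 86 steps computed alike, the same change comes to -1.1 kcal/mol in the median and to between -2.0 kcal/mol and -0.3 kcal/mol in eight of ten: this step lies inside that span. In eight of ten or more of these steps the class's median, added to the barrier at M06-2X/def2-TZVP, gave the barrier at ωB97M-V/def2-TZVP to within 0.9 kcal/mol: on a next step of the class computed alike allow for that much. On this step itself 87.4 kcal/mol with the median added gives 86.3 kcal/mol, 0.2 kcal/mol from the 86.1 kcal/mol at ωB97M-V/def2-TZVP: within that allowance; taken as it is, the barrier at M06-2X/def2-TZVP misses that at ωB97M-V/def2-TZVP by 1.3 kcal/mol; this step is itself among the 86 steps counted.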